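Structures first. `FC(F)(F)[C:1]#[CH:9].C[B:5](Cl)[Cl:2]>>C[B:5](Cl)/[CH:9]=[C:1](/C(F)(F)F)[Cl:2]`. I start on the left. C1 carries the trifluoromethyl group, three fluorines on one carbon. C9 carries a hydrogen and nothing else beyond the triple bond to C1. B5 carries a methyl group and two chlorines. I label one chlorine Cl2, and that is the one that moves.

Now the right side. B5 is bonded to C9. Cl2 is bonded to C1. B5 keeps its methyl group and its other chlorine. C1 keeps the trifluoromethyl group, and C9 keeps its hydrogen. C1 and C9 are joined by a double bond there, and the drawing puts B5 and Cl2 on the same side of it. I write the ledger down and commit to it. C9-B5 forms. C1-Cl2 forms. B5-Cl2 breaks.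

As drawn, from left to right, this step is a haloboration of an alkyne, boron and the halogen adding to one side over four centres.

Three things are open for me: where the transition state lies, how high it stands, and how the bonds move relative to each other. Conventions come now, ahead of any number. The setting, unless another is named: electronic energy, B3LYP-D3(BJ)/def2-SVP, the gas phase; a barrier is measured from the complex of the two partners. Also, bond orders are Wiberg bond orders in the IAO basis and charges are IAO charges.

Where does the transition state lie? The transition state comes at 28% of the stretch of the path in which the bonds change. How far have the three bonds come there on average? Early or late is judged here by the bond orders: on average the three forming and breaking bonds have come 35% of their way at the transition state (early under 40%, late over 60%), which makes it early; the place on the way, in per cent of the stretch, is a second measure.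

How high is that climb? The calculation gives a 25.2 kcal/mol barrier at B3LYP-D3(BJ)/def2-SVP in the gas phase, in electronic energy, above the complex of the two partners. Beside it I set a 26.9 kcal/mol barrier at ωB97M-V/def2-TZVP//B3LYP-D3(BJ)/def2-SVP in the gas phase, in electronic energy, above the complex of the two partners.

I look at C9, B5, Cl2 and C1 at the saddle point. The point at 28% of the stretch of the path in which the bonds change has an electronic energy at B3LYP-D3(BJ)/def2-SVP in the gas phase of 25.2 kcal/mol above the complex of the two partners, with 1.77 Å for C9-B5 (bond order 0.55), 2.48 Å for C1-Cl2 (0.19), 1.94 Å for B5-Cl2 (0.81).

Which new bond has moved further at that point, C9-B5 or C1-Cl2? C9-B5 is further along than C1-Cl2 at the transition state. And how do C9-B5 and B5-Cl2 compare there? At the transition state, C9-B5 is further along than B5-Cl2.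

Do C1-Cl2 and B5-Cl2 change together or one after the other? Along the path C1-Cl2 and B5-Cl2 change together. Along the path the bonds change in one stage.

Now I follow Cl2, with its bonds to C1 and B5, and C9-B5 beside them. The point at 100% of the stretch of the path in which the bonds change has an electronic energy at B3LYP-D3(BJ)/def2-SVP in the gas phase of 13.9 kcal/mol below the complex of the two partners, with 1.57 Å for C9-B5 (bond order 0.96), 1.75 Å for C1-Cl2 (1.00), 2.85 Å for B5-Cl2 (0.06).

The point at 100% of that stretch is not the path's end: its energy stands 3.9 kcal/mol above the minimum at the product end of the path. The computed step has a reaction energy of -17.8 kcal/mol at B3LYP-D3(BJ)/def2-SVP in the gas phase, in electronic energy, between the minima at the two ends of the path.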